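`FC(F)(F)/[CH:1]=[CH:6]/COC/[CH:8]=[CH:2]/[C:5](F)=[CH2:7]`

Notes to self on this one, starting from the drawing. C1 carries the trifluoromethyl group and is double-bonded to C6. C6 carries one methylene of the tether, which runs through the oxygen and a second methylene to C8. C8 is double-bonded to C2, C2 is joined to C5, and C5 carries the fluorine and is double-bonded to the methylene end C7. The step as drawn: `FC(F)(F)/[CH:1]=[CH:6]/COC/[CH:8]=[CH:2]/[C:5](F)=[CH2:7]>>FC(F)(F)[C@@H:1]1[CH2:7][C:5](F)=[CH:2][C@H:8]2COC[C@H:6]21`.

As drawn, from left to right, this step is an intramolecular Diels-Alder reaction.

Bond orders are Wiberg bond orders in the IAO basis.

Two bonds form, C7-C1 and C8-C6. C5-C2 rises to a double bond, while C7-C5, C2-C8 and C1-C6 each drop to a single bond. The drawn product has a six-membered carbon ring fused to a five-membered ring that holds the oxygen.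

Now the forecast from the structures alone. The forecaster reasoned that the short tether would hold C8 and C6 close. C8-C6 should then change ahead of C7-C1, with the trifluoromethyl group on C1 expected to resist close approach. The forecaster expected one transition state and no intermediate, with the bonds changing in one stage. The forecaster judged that transition state to be central, since bond making and the loss of the two double bonds should run in balance. The forecaster judged the barrier from an ordinary neutral cycloaddition with a modestly activated alkene partner, and it reasoned that the short tether would add some twist in the diene.

On to the path. What follows is electronic energy at B3LYP-D3(BJ)/def2-SVP in the gas phase, with each barrier counted from the minimum at the reactant end of the path, wherever nothing else is named.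

The atoms to watch are C7 and C1, and C8 and C6. For these two pairs, 4% into the stretch of the path in which the bonds change, the electronic energy at B3LYP-D3(BJ)/def2-SVP in the gas phase stands at 9.5 kcal/mol above the minimum at the reactant end of the path; C7-C1 is 2.72 Å long (bond order 0.06), C8-C6 is 2.62 Å long (0.06).

Where does the transition state lie? The transition state is reached at 45% of the stretch of the path in which the bonds change. On its position, the blind forecast that the transition state would be central does not hold: at the transition state the two forming bonds stand, on average, at 34% of their change in bond order; under 40% counts as early and over 60% as late, so it is early; the per cent of the stretch measures something else, the place on the way.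

How high is that saddle point? The calculation gives a 23.3 kcal/mol barrier at ωB97M-V/def2-TZVP//B3LYP-D3(BJ)/def2-SVP in the gas phase, in electronic energy, above the minimum at the reactant end of the path. Beside it stands an 18.4 kcal/mol barrier at B3LYP-D3(BJ)/def2-SVP in the gas phase, in electronic energy, above the minimum at the reactant end of the path. The blind forecast of 23.0 kcal/mol for the barrier in electronic energy above the minimum at the reactant end of the path at B3LYP-D3(BJ)/def2-SVP in the gas phase came out 4.6 kcal/mol too high.

Do the two new bonds change together or one after the other? The blind forecast that C8-C6 would change before C7-C1 along the path does not hold: along the path C7-C1 and C8-C6 change together. C7-C1 is half changed at 54% of the stretch of the path in which the bonds change, and C8-C6 is half changed at 56% of that stretch. On the overall course, the blind forecast that the path would run in one stage holds: along the path the bonds change in one stage.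

Back to C7-C1 and C8-C6 for the last look. Here, 100% into the stretch of the path in which the bonds change, the electronic energy at B3LYP-D3(BJ)/def2-SVP in the gas phase stands at 23.5 kcal/mol below the minimum at the reactant end of the path; C7-C1 is 1.65 Å long (bond order 0.94), C8-C6 is 1.67 Å long (0.92).

From the point at 100% of that stretch the energy has 18.2 kcal/mol yet to fall to the minimum at the product end of the path. The step comes with a reaction energy of -41.7 kcal/mol at B3LYP-D3(BJ)/def2-SVP in the gas phase, in electronic energy, between the minima at the two ends of the path.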